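Two bonds to hydrogen are at stake in `O=C(C(F)(F)F)[CH2:1]/[CH:7]=[CH:8]\[CH:2]=[CH2:9]>>O=C(C(F)(F)F)/[CH:1]=[CH:7]/[CH:8]=[CH:2]\[CH3:9]`: H1-C9 forms and H1-C1 breaks. The hydrogen H1 thereby passes from C1 to C9. The reactant is a trifluoromethyl ketone whose carbonyl carbon is bonded to C1, a methylene carbon that carries H1 and a second hydrogen. The chain C1, C7, C8, C2, C9 holds five carbons and ends in the methylene carbon C9. As drawn, it has two double bonds, one between C7 and C8 and one between C2 and C9, joined by the single bond C8-C2. The double bond between C7 and C8 is drawn cis, with C1 and C2 on the same side. No carbon-carbon connection of the skeleton is made or cut; the hydrogen is the one atom that changes its partner. Valence counting gives the rest. With H1 gone, C1 needs a new bond, and with H1 added, C9 has one bond too many while its double bond to C2 remains. So C2-C9 drops to a single bond and C1-C7 rises to a double bond. C7-C8 drops to a single bond and C8-C2 rises to a double bond, and C7, C8 and C2 each keep their valence of four on both sides of the arrow. The product carries a methyl group at C9, and its double bonds stand between C1 and C7 and between C8 and C2. The carbonyl carbon is now bonded to C1, a carbon of a double bond. The double bond between C1 and C7 is drawn trans; the one between C8 and C2 is drawn cis, with C7 and C9 on the same side. The chain holds two double bonds on each side of the arrow, so the step is an isomerisation that moves each of them along by one position. In the transition state of this hydrogen shift, the ketone's carbonyl group lies s-cis to the forming double bond between C1 and C7. How high is the barrier for this shift?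

Energies are electronic, at B3LYP-D3(BJ)/def2-SVP; the barrier is counted from the minimum at the reactant end of the path; each number in a solvent rests on single points at the gas-phase geometries and is set against the gas phase; 0.5 kcal/mol or less counts as about the same. The calculation gives the shift of H1 from C1 to C9 a barrier of 27.1 kcal/mol in the gas phase. For acetonitrile, the conductor-like model lowers the barrier by 0.4 kcal/mol; SMD lowers it by 0.3 kcal/mol: both count as about the same as in the gas phase. For toluene, the conductor-like model lowers the barrier by 0.2 kcal/mol; SMD lowers it by 0.4 kcal/mol: both count as about the same as in the gas phase. In the conductor-like model the barrier comes out about the same in acetonitrile and in toluene: 0.2 kcal/mol apart. Charges are IAO charges. The named atoms are the chain carbons C1, C7, C8, C2 and C9 and the migrating hydrogen H1; at them H1-C9 forms, H1-C1 breaks, C1-C7 and C8-C2 rise to double bonds, and C7-C8 and C2-C9 drop to single bonds. At the transition state the named atoms bear about as much charge, signs aside, as at the reactant end of the path. Of every 100 steps computed alike whose named atoms bear about as much charge, signs aside, at the transition state, acetonitrile in the conductor-like model lowers the barrier in 51, leaves it about the same in 33 and raises it in 16: this step is one of the 33 with about the same barrier; in SMD acetonitrile leaves this step's barrier about the same.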